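Which way round does an azide add across one vinyl group of a divinyl ketone, and how high is the barrier each way?

Start with what the two ways have in common. They begin from the same pair of molecules, the azide `Fc1c(F)c(F)c([N:5]=[N+:1]=[N-:6])c(F)c1F` and the ketone `C=CC(=O)[CH:8]=[CH2:7]`. In the azide, N5 carries the pentafluorophenyl ring, N1 stands in the middle of the nitrogen chain and N6 is the terminal nitrogen. In the ketone, C8 is the vinyl carbon joined to the carbonyl group and C7 is the methylene end of that vinyl group. The other vinyl group stays as drawn on both sides of the reaction. Each way, two new bonds join the ends of the nitrogen chain to C7 and C8, and the reacting atoms form a ring of five atoms at the transition state. Both transition states are s-cis: the oxygen of the non-reacting carbonyl group on C8 is on the same side of its bond to C8 as the double bond between C7 and C8. In the drawn products, that double bond has become a single bond, and so has the double bond between N1 and N5.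

The fork lies in which nitrogen meets which carbon. On the path named substituted carbon at substituted nitrogen, `Fc1c(F)c(F)c([N:5]=[N+:1]=[N-:6])c(F)c1F.C=CC(=O)[CH:8]=[CH2:7]>>C=CC(=O)[C@H:8]1[N:5](c2c(F)c(F)c(F)c(F)c2F)[N:1]=[N:6][CH2:7]1`, N5-C8 forms and N6-C7 forms, giving `C=CC(=O)[C@@H]1CN=NN1c1c(F)c(F)c(F)c(F)c1F`. On the path named substituted carbon at terminal nitrogen, `Fc1c(F)c(F)c([N:5]=[N+:1]=[N-:6])c(F)c1F.C=CC(=O)[CH:8]=[CH2:7]>>C=CC(=O)[C@@H:8]1[N:6]=[N:1][N:5](c2c(F)c(F)c(F)c(F)c2F)[CH2:7]1`, N5-C7 forms and N6-C8 forms, giving `C=CC(=O)[C@H]1CN(c2c(F)c(F)c(F)c(F)c2F)N=N1`. Each product holds a ring of five atoms, three nitrogens and two carbons.

That leaves three open questions. How long are the new bonds at each transition state? How high is each barrier? And what tells the two transition states apart?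

Take the substituted carbon at substituted nitrogen path and look at its two forming bonds: N5-C8 at the transition state of the substituted carbon at substituted nitrogen path, 2.22 Å, is longer than N6-C7, 1.98 Å. Now the other orientation, whose new bonds pair the same atoms crosswise: N5-C7 at the transition state of the substituted carbon at terminal nitrogen path, 2.06 Å, is shorter than N6-C8, 2.23 Å.

The next question is the height of each barrier. Energies are given in electronic energy at ωB97M-V/def2-TZVP//B3LYP-D3(BJ)/def2-SVP in the gas phase and a barrier is counted from the separated molecules, unless something else is named. With that convention in place, the calculation finds that the barrier in electronic energy above the separated molecules at ωB97M-V/def2-TZVP//B3LYP-D3(BJ)/def2-SVP in the gas phase on the substituted carbon at substituted nitrogen path, 13.3 kcal/mol, and that on the substituted carbon at terminal nitrogen path, 13.4 kcal/mol, are about the same. Put as a gap, the barrier in electronic energy above the separated molecules at ωB97M-V/def2-TZVP//B3LYP-D3(BJ)/def2-SVP in the gas phase of the substituted carbon at terminal nitrogen path and that of the substituted carbon at substituted nitrogen path lie 0.1 kcal/mol apart, which counts as about the same. As for a verdict between the two, the substituted carbon at substituted nitrogen path and the substituted carbon at terminal nitrogen path lie too close to name a winner.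

What can be said of the two transition states side by side? The bond orders are of Wiberg's kind, in the IAO basis and the charges are IAO charges, at B3LYP-D3(BJ)/def2-SVP. Begin with the nitrogen that carries the pentafluorophenyl ring: the charge on N5 at the transition state of the substituted carbon at terminal nitrogen path, -0.15 e, is more positive than that at the transition state of the substituted carbon at substituted nitrogen path, -0.18 e. The terminal nitrogen comes next: the charge on N6 at the transition state of the substituted carbon at substituted nitrogen path, -0.11 e, and that at the transition state of the substituted carbon at terminal nitrogen path, -0.12 e, are about the same. The two carbons carry charges as well, and one orientation shows C8 with a charge of -0.16 e at the transition state of the substituted carbon at substituted nitrogen path and C7 with a charge of -0.24 e. The other orientation shows C8 with a charge of -0.21 e at the transition state of the substituted carbon at terminal nitrogen path and C7 with a charge of -0.20 e. On the place of these saddle points along their paths, the transition state is early in both paths.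

At the end of each path stands its product, and the reaction energy in electronic energy between the separate, relaxed molecules of the two sides at ωB97M-V/def2-TZVP//B3LYP-D3(BJ)/def2-SVP in the gas phase on the substituted carbon at substituted nitrogen path, -28.3 kcal/mol, is higher than that on the substituted carbon at terminal nitrogen path, -29.8 kcal/mol. One comparison of the two barriers remains: the barrier in electronic energy above the separated molecules at B3LYP-D3(BJ)/def2-SVP in the gas phase on the substituted carbon at substituted nitrogen path, 6.9 kcal/mol, and that on the substituted carbon at terminal nitrogen path, 7.8 kcal/mol, are about the same.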